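The bonds to be made can be read off the reaction as drawn: `Clc1ccccc1-[c:5]1[n:8][n:11][cH:10][n:1][n:3]1.FC(F)(F)C(F)(F)[CH:2]=[CH2:9]>>FC(F)(F)C(F)(F)[C@H:2]1[C@:5]2(c3ccccc3Cl)[N:8]=[N:11][C@@H:10]([N:1]=[N:3]2)[CH2:9]1`. C5-C2 forms between the ring carbon that carries the chlorophenyl group and the alkene carbon that carries the pentafluoroethyl group. C10-C9 forms between the other ring carbon, which bears a hydrogen, and the methylene end of the alkene. C2-C9 drops to a single bond. In the six-membered ring of four nitrogens and two carbons, C5-N3, C5-N8, N1-C10 and N11-C10 each drop to a single bond, while N3-N1 and N8-N11 rise to double bonds. In the product, C5 and C10 are bridgeheads, linked by three bridges of two atoms each: N8 and N11, N3 and N1, C2 and C9.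

The step drawn here, read from left to right, is a Diels-Alder reaction of an azine with an alkene or allene.

Which level carries the structures? The saddle point and the minima on both sides were optimised at B3LYP-D3(BJ)/def2-SVP in gas phase, and every other level here is a single point on those geometries. Three questions are open. How high is the barrier at each level? What energy lies between the two sides at each level? How far does each barrier stand from the value at the geometry's own level?

Here the level is B3LYP-D3(BJ)/def2-SVP in the gas phase, energies are told in electronic energy and a barrier is measured from the separated molecules, save where something else is named. The barrier comes first. The geometry's own level yields a barrier of 8.2 kcal/mol in electronic energy above the separated molecules at B3LYP-D3(BJ)/def2-SVP in the gas phase. The first single point gives a barrier of 20.6 kcal/mol in electronic energy above the separated molecules at B3LYP/6-31G(d)//B3LYP-D3(BJ)/def2-SVP in the gas phase. The second gives a barrier of 8.3 kcal/mol in electronic energy above the separated molecules at B3LYP-D3(BJ)/6-31G(d)//B3LYP-D3(BJ)/def2-SVP in the gas phase. The same basis set under another functional carries a barrier of 9.6 kcal/mol in electronic energy above the separated molecules at M06-2X/6-31G(d)//B3LYP-D3(BJ)/def2-SVP in the gas phase. The remaining level carries a barrier of 11.8 kcal/mol in electronic energy above the separated molecules at M06-2X/6-311+G(d,p)//B3LYP-D3(BJ)/def2-SVP in the gas phase.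

Now the two ends of the step: how much energy lies between the separate reactants and the bridged product? The geometry's own level reports a reaction energy that comes to -22.6 kcal/mol in electronic energy between the separate, relaxed molecules of the two sides at B3LYP-D3(BJ)/def2-SVP in the gas phase. Next stands a reaction energy that comes to -10.9 kcal/mol in electronic energy between the separate, relaxed molecules of the two sides at B3LYP/6-31G(d)//B3LYP-D3(BJ)/def2-SVP in the gas phase. Then comes a reaction energy that comes to -23.1 kcal/mol in electronic energy between the separate, relaxed molecules of the two sides at B3LYP-D3(BJ)/6-31G(d)//B3LYP-D3(BJ)/def2-SVP in the gas phase. The third single point has a reaction energy that comes to -27.4 kcal/mol in electronic energy between the separate, relaxed molecules of the two sides at M06-2X/6-31G(d)//B3LYP-D3(BJ)/def2-SVP in the gas phase. The remaining level has a reaction energy that comes to -23.7 kcal/mol in electronic energy between the separate, relaxed molecules of the two sides at M06-2X/6-311+G(d,p)//B3LYP-D3(BJ)/def2-SVP in the gas phase.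

That leaves the third question, taken in the same order of levels. For the first single point, from B3LYP-D3(BJ)/def2-SVP to B3LYP/6-31G(d)//B3LYP-D3(BJ)/def2-SVP the barrier, counted from the separated molecules, rises by 12.4 kcal/mol; both barriers are in electronic energy in the gas phase. For the second, from B3LYP-D3(BJ)/def2-SVP to B3LYP-D3(BJ)/6-31G(d)//B3LYP-D3(BJ)/def2-SVP the barrier, counted from the separated molecules, moves by 0.1 kcal/mol: the two values count as about the same; both barriers are in electronic energy in the gas phase. For the third, from B3LYP-D3(BJ)/def2-SVP to M06-2X/6-31G(d)//B3LYP-D3(BJ)/def2-SVP the barrier, counted from the separated molecules, rises by 1.4 kcal/mol; both barriers are in electronic energy in the gas phase. And for the fourth, from B3LYP-D3(BJ)/def2-SVP to M06-2X/6-311+G(d,p)//B3LYP-D3(BJ)/def2-SVP the barrier, counted from the separated molecules, rises by 3.6 kcal/mol; both barriers are in electronic energy in the gas phase.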